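Two molecules can close the same kind of ring in two ways, and the present case turns on that fork alone. Both paths start from the nitrone `C/[N+:2]([O-:5])=[CH:6]/c1ccc(F)cc1` and the alkyne `C[C:7]#[C:4]CC#N`. In the nitrone, N2 carries a methyl group and a formal positive charge, O5 carries a formal negative charge, and C6 carries a hydrogen and the fluorophenyl ring, with a double bond joining N2 to C6. In the alkyne, the triple bond joins C7, which bears a methyl group, to C4, which bears the cyanomethyl group. The two ends of the nitrone, O5 and C6, have to meet the two ends of the triple bond, and there are two ways of pairing them.

Path 1 is drawn as `C/[N+:2]([O-:5])=[CH:6]/c1ccc(F)cc1.C[C:7]#[C:4]CC#N>>C[N:2]1[O:5][C:4](CC#N)=[C:7](C)[C@@H:6]1c1ccc(F)cc1`. Here C6-C7 and O5-C4 form. Path 2 is drawn as `C/[N+:2]([O-:5])=[CH:6]/c1ccc(F)cc1.C[C:7]#[C:4]CC#N>>C[N:2]1[O:5][C:7](C)=[C:4](CC#N)[C@H:6]1c1ccc(F)cc1`. Here C6-C4 and O5-C7 form. Each product contains a five-membered ring made up of N2, O5, C6 and the two former alkyne carbons, and a double bond joins C4 to C7 in both. On either path, C6-N2 drops to a single bond. The products are isomers, and they differ in where the two substituents of the former alkyne end up. The methyl-bearing carbon is bound to C6 in the product of path 1 and to O5 in the product of path 2, and the cyanomethyl-bearing carbon has the opposite partners.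

Four questions are open. How long are the forming bonds at each transition state? How high is each barrier? What, if anything, sets the two transition states apart? And how do the two isomeric products compare in energy?

The calculation locates a saddle point on each path, and in each the reacting atoms form a ring of five atoms. On path 1, the optimised structure has 2.22 Å for C6-C7 and 2.02 Å for O5-C4 at the transition state of path 1. On path 2, the saddle point shows 2.21 Å for C6-C4 and 2.05 Å for O5-C7 at the transition state of path 2. Each pair of values combines a new carbon-carbon contact with a new carbon-oxygen contact, and the atoms of the nitrone taking part are the same in both.

These two structures can now be placed on an energy scale, under one convention: what follows is electronic energy at ωB97M-V/def2-TZVP on geometries from B3LYP-D3(BJ)/def2-SVP in the gas phase, with each barrier counted from the separated molecules, wherever nothing else is named. Setting the two saddle points side by side, from path 1 to path 2 the barrier in electronic energy above the separated molecules at ωB97M-V/def2-TZVP//B3LYP-D3(BJ)/def2-SVP in the gas phase goes down by 1.9 kcal/mol, from 14.6 kcal/mol to 12.7 kcal/mol. On that comparison, path 2 is favoured over path 1, of the paths computed.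

The next question concerns the transition states themselves: where does each stand along its path, and how far have the new bonds come? For this discussion, bond orders are Wiberg bond orders in the IAO basis, at B3LYP-D3(BJ)/def2-SVP. As to position, the transition state is early in both paths. As to the forming bonds, the two paths are about the same in the mean share of their change in bond order that the two forming bonds have made and the synchronicity, all at the transition state.

The contrast between the paths lies in the atom pairs. Path 1 joins the methyl-bearing carbon to C6 and the cyanomethyl-bearing carbon to O5, and path 2 exchanges both pairings. That exchange carries through to the two isomeric rings, and their energies can be compared directly: the reaction energy in electronic energy between the separate, relaxed molecules of the two sides at ωB97M-V/def2-TZVP//B3LYP-D3(BJ)/def2-SVP in the gas phase on path 1, -47.0 kcal/mol, is higher than that on path 2, -50.6 kcal/mol.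

The two saddle points have a second pair of barriers as well: the barrier in electronic energy above the separated molecules at B3LYP-D3(BJ)/def2-SVP in the gas phase on path 1, 10.2 kcal/mol, is higher than that on path 2, 8.4 kcal/mol.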